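Let us put on the board what the forecaster could see, and what it could not. It had the two drawn structures, the list of bonds that change, and the method; it had no number from any calculation. The reactant is `[H]/[N:4]=[C:1](\C)[C:7]1(N)C[C:8]1=C`. A three-membered ring holds C7 and C8. C7 carries an amino group and the imine carbon C1, and C8 carries an exocyclic methylene group. The product is `C=[C:8]1C[C:7](N)=[C:1](C)[NH:4]1`, a five-membered ring. To get there, N4-C8 forms and C7-C8 breaks. In the drawing, C7-C1 rises to a double bond, and N4-C1 drops to a single bond. No atom leaves and no hydrogen moves.

Now the reasoning from the structures alone. The forecaster reasoned that opening the small ring should release energy and that this should ease the climb. It thought that the amino group and the imine next to C7 would support that carbon as the old bond stretches. Against this, the forecaster argued that C8 is an alkene carbon and that its methylene group could give no allylic help. It also expected a cost for swinging the nitrogen across to C8. Weighing these, the forecaster guessed a barrier of middling height. It pictured the old bond and the new bond stretched to like distances, and it expected a central transition state.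

We turn to the geometry of the saddle point, where the reacting atoms N4, C1, C7 and C8 form a ring of four atoms. For the new bond, the optimised structure has N4-C8 at 1.91 Å at the transition state, against N4-C8 at 1.40 Å at the product end of the path. On that distance, the blind forecast of 2.05 Å for N4-C8 at the transition state was 0.14 Å too long, which counts as a hit. The old bond starts with C7-C8 at 1.48 Å at the reactant end of the path, and at the saddle point we find C7-C8 at 1.92 Å at the transition state. The forecast of 2.10 Å for C7-C8 was 0.18 Å too long.

Next we ask how far each bond has come. A word on terms: by bond order is meant the Wiberg bond order in the IAO basis, by charge the IAO charge, at B3LYP-D3(BJ)/def2-SVP. In the calculation C7-C8 stands at 82% of its change in bond order at the transition state, while N4-C8 stands at 31% of its change in bond order. Across the pair, on average the two forming and breaking bonds stand at 56% of their change in bond order. As for where the saddle point lies along the path, the blind forecast that the transition state would be central holds: this is a central transition state.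

What remains is the height of the climb. Our convention: energies are given in electronic energy at ωB97M-V/def2-TZVP//B3LYP-D3(BJ)/def2-SVP in the gas phase, unless something else is named, and a barrier is counted from the minimum at the reactant end of the path. The computed path has a barrier in electronic energy above the minimum at the reactant end of the path at ωB97M-V/def2-TZVP//B3LYP-D3(BJ)/def2-SVP in the gas phase that comes to 60.6 kcal/mol. Set against this value, the blind forecast of 36.0 kcal/mol for the barrier in electronic energy above the minimum at the reactant end of the path at ωB97M-V/def2-TZVP//B3LYP-D3(BJ)/def2-SVP in the gas phase was 24.6 kcal/mol too low.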